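Which atoms react in the step `CN(C[CH:1]=[O:2])[CH3:5]>>CN1C[CH:1]([OH:2])[CH2:5]1`, and which bonds change between them? As drawn, C1 is the carbon of an aldehyde group: it bears O2 by a double bond, one hydrogen, and a methylene group that leads to a tertiary amine nitrogen. C5 is a methyl carbon on that same nitrogen, and H5 is one of its three hydrogens; the third substituent on the nitrogen is a second methyl group.

A carbon-carbon bond forms, a hydrogen-oxygen bond forms, a carbon-hydrogen bond breaks and a carbon-oxygen double bond becomes a single bond: this pattern the step shares with the other members of its class, steps that start from one molecule, all from two public data sets, all recomputed at one level. Membership goes by the changing bonds and by which of them share an atom, not by what else the molecule bears; the largest member has 10 non-hydrogen atoms.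

The reactant `CN([CH3:5])C[CH:1]=[O:2]` is a single molecule, an amino aldehyde in which C1 and C5 stand two atoms apart along the chain, with the methylene carbon and the nitrogen between them. C5-C1 forms, joining the methyl carbon to the aldehyde carbon. C5-H5 breaks and O2-H5 forms. C1-O2 drops to a single bond. At the saddle point C1, O2, H5 and C5 form a ring of four atoms. The product `CN1C[CH:1]([OH:2])[CH2:5]1` holds a new four-membered ring made up of the nitrogen, the methylene carbon, C1 and C5; C1 now bears a hydroxyl group and one hydrogen, and C5 is now a ring methylene group.

In this class one molecule passes through the saddle point; level, geometries and harmonic frequencies: B3LYP-D3(BJ)/def2-SVP; an ideal gas, 298.15 K, 1 atm; barriers count from the minimum at the reactant end of the path. To reach a free energy of activation the electronic barrier is corrected for zero-point energy, for thermal enthalpy and, through minus the temperature times its change, for entropy. -2.2 kcal/mol: that is the correction of this step, whose barrier is 91.0 kcal/mol in electronic energy and 88.8 kcal/mol in free energy. 96 of this class's steps give a median correction of -2.3 kcal/mol; their middle four fifths span -3.3 kcal/mol to -1.1 kcal/mol; the step told here lies inside that range. On a further step of the class take 2.3 kcal/mol off the electronic barrier and keep a margin of 1.2 kcal/mol: that held in at least four of five counted steps. Applied here the rule yields 88.7 kcal/mol, the calculation 88.8 kcal/mol; that leaves 0.1 kcal/mol, which is inside the margin.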